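Which bonds have to be made and broken on the way through this reaction: `c1coc([C:8](/[CH:7]=[CH:6]/CCC[CH:1]=[CH2:2])=[CH2:3])c1>>c1coc([C:8]2=[CH:7][C@@H:6]3CCC[C@@H:1]3[CH2:2][CH2:3]2)c1`?

The step drawn here, read from left to right, is an intramolecular Diels-Alder reaction.

Let us take the bonds one at a time. Two new bonds have to be made: C6-C1 forms, and C3-C2 forms. No bond breaks outright. Three drawn double bonds each give up their second bond: C6-C7 drops to a single bond, C8-C3 drops to a single bond, and C1-C2 drops to a single bond. The single bond that links two of them, C7-C8, rises to a double bond.

Now look at the reactant, which is one open chain. The diene runs C3, C8, C7, C6. C3 is a terminal methylene group. C8 carries a furan ring, joined through the ring carbon next to the oxygen, and bears no hydrogen. C7 bears one hydrogen. C6 bears one hydrogen and the tether, and the C6-C7 double bond is drawn trans. The tether is three methylene groups in a row, and it ends at C1. C1 bears one hydrogen and is double-bonded to C2, the terminal methylene group at the far end of the chain. The furan ring holds no labelled atom, and its bonds are the same on both sides of the arrow.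

The product has two new rings. A six-membered ring holds C8, C7, C6, C1, C2 and C3, with its one double bond at C7-C8. A five-membered ring shares the C6-C1 bond with it and is closed by the three methylene groups of the tether. C6 and C1 are now stereocentres, each with one hydrogen, C2 and C3 are ring methylene groups, and C8 still carries the furan ring.

B3LYP-D3(BJ)/def2-SVP for energies, geometries and harmonic frequencies alike, an ideal gas at 298.15 K and 1 atm; in this class one molecule passes through the saddle point, and barriers count from the reactant at its lowest located minimum.

A Gibbs free energy of activation adds to the electronic barrier the changes in zero-point energy, thermal enthalpy and, times minus the temperature, entropy.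

The barrier goes from 18.8 kcal/mol in electronic energy to 22.3 kcal/mol in free energy: by +3.5 kcal/mol.

One molecule keeps its translation and nearly all its rotation: the entropy term alone comes to +4.2 kcal/mol.

Over 338 counted reactions of the class: a median of +4.1 kcal/mol, +2.8 kcal/mol to +5.1 kcal/mol for four in five; here it lies inside that range.

What to try on a further reaction of the class: add 4.1 kcal/mol, allow a margin of 1.3 kcal/mol; at least four cases in five stayed inside that.

Here: 22.9 kcal/mol by the sum, 22.3 kcal/mol by the calculation: 0.6 kcal/mol apart, inside the margin.

How often such an estimate holds was counted on some computed cases of the class; for further cases it may hold less often.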